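Which bonds change in the step `C[C:9](=[O:7])/[CH:4]=[C:2](/c1ccccc1Cl)[CH3:1]>>C/[C:9]([OH:7])=[CH:4]/[C:2](c1ccccc1Cl)=[CH2:1]`, and what does the barrier of this step say for a next step of its class?

H1-O7 has to be made and H1-C1 has to be broken. The step drawn here, read from left to right, is a [1,5] sigmatropic shift of hydrogen from a methyl group, cis to the carbonyl group, to the oxygen of an enone or enal, giving a dienol. The reactant is an open-chain enone. C9 is its carbonyl carbon, double-bonded to O7, and C9 also bears a methyl group and C4. C4 is a vinylic carbon with one hydrogen, joined by a double bond to C2. C2 bears an ortho-chlorophenyl ring and the methyl carbon C1, and H1 is one of the three hydrogens on C1. C1, C2, C4, C9 and O7 make a chain of five atoms, with C1 and O7 at its ends. In the product, O7 bears the former H1 as a hydroxyl group on C9, and C1 is a methylene end. C1-C2 rises to a double bond, C2-C4 drops to a single bond, C4-C9 rises to a double bond, and C9-O7 drops to a single bond.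

Both barriers are electronic energies in the gas phase, counted from the reactant at its lowest located minimum, on geometries from B3LYP-D3(BJ)/def2-SVP. This step's barrier is 26.4 kcal/mol at B3LYP-D3(BJ)/def2-SVP and 27.7 kcal/mol at B3LYP-D3(BJ)/def2-TZVP: it moves by +1.3 kcal/mol. The moves of 225 steps computed alike in its class have the median +1.1 kcal/mol; between +0.7 kcal/mol and +1.7 kcal/mol fall eight of ten moves: this step lies inside that span. The class's median added to the barrier at B3LYP-D3(BJ)/def2-SVP estimates the barrier at B3LYP-D3(BJ)/def2-TZVP for a next step computed alike, 0.6 kcal/mol being the allowance: for eight of ten or more of the counted steps the allowance was enough. Left as they are, this step's two barriers are 1.3 kcal/mol apart; once the median is added the distance is 0.2 kcal/mol (the sum: 27.5 kcal/mol): within the allowance. This step is itself among the 225 steps counted.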